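`CO[CH2:3][C:8](=[O:6])[NH2:1]`

Student: How high is the barrier for this loss of dihydrogen, and how does the number depend on the level at which it is evaluated?

Tutor: Begin with the ring of atoms in which the bonds change. At the saddle point the reacting atoms H3, C3, O6, C8, N1 and H1 form a ring of six atoms. The starting molecule is `COCC(N)=O`, written with labels as `CO[CH2:3][C:8](=[O:6])[NH2:1]`. C3 is the methylene carbon that carries the methoxy group and H3. C3 is joined to the carbonyl carbon C8, which bears O6 and the amino nitrogen N1, and N1 carries H1.

Now read the products, `[H]/[N:1]=[C:8]1\[O:6][C@@H:3]1OC` and `[H][H]`. Two bonds break: C3-H3 is lost, and N1-H1 is lost. Two bonds form: H3-H1 is the new bond of the dihydrogen molecule, and C3-O6 closes. In the drawn product C3, O6 and C8 make up a three-membered ring. C8-O6 drops to a single bond, and C8-N1 rises to a double bond, so the amide has become an imine on a small ring.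

The structures tell which bonds change; they do not tell the cost. How high is the climb to the saddle point? Where does the product pair lie against the amide? How does each number differ between the levels applied to the same optimised structures?

One convention comes before any energy: what follows is electronic energy at B3LYP-D3(BJ)/def2-SVP in the gas phase wherever nothing else is named, with each barrier counted from the minimum at the reactant end of the path.

At the geometry's own level the step has a barrier in electronic energy above the minimum at the reactant end of the path at B3LYP-D3(BJ)/def2-SVP in the gas phase that comes to 85.7 kcal/mol. For the product side the calculation finds a reaction energy of 64.3 kcal/mol in electronic energy between the minima at the two ends of the path at B3LYP-D3(BJ)/def2-SVP in the gas phase.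

Next comes the level whose name lacks the dispersion term. The single points yield a barrier in electronic energy above the minimum at the reactant end of the path at B3LYP/def2-SVP//B3LYP-D3(BJ)/def2-SVP in the gas phase that comes to 86.9 kcal/mol. As for the shift, set against B3LYP-D3(BJ)/def2-SVP, B3LYP/def2-SVP//B3LYP-D3(BJ)/def2-SVP raises the barrier, counted from the minimum at the reactant end of the path, by 1.2 kcal/mol, both in electronic energy in the gas phase. Between the two ends this level has a reaction energy of 63.2 kcal/mol in electronic energy between the minima at the two ends of the path at B3LYP/def2-SVP//B3LYP-D3(BJ)/def2-SVP in the gas phase.

The remaining level has a different name in both of its parts. Here the same step shows a barrier in electronic energy above the minimum at the reactant end of the path at M06-2X/def2-TZVP//B3LYP-D3(BJ)/def2-SVP in the gas phase that comes to 92.7 kcal/mol. Its energy balance is a reaction energy of 62.9 kcal/mol in electronic energy between the minima at the two ends of the path at M06-2X/def2-TZVP//B3LYP-D3(BJ)/def2-SVP in the gas phase. As for its shift, set against B3LYP-D3(BJ)/def2-SVP, M06-2X/def2-TZVP//B3LYP-D3(BJ)/def2-SVP raises the barrier, counted from the minimum at the reactant end of the path, by 7.0 kcal/mol, both in electronic energy in the gas phase.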